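`C[O:2][C:6]1(C)O[O:4][C:5]1(C)C`

Bonds to keep track of in this one: C6-O4, C5-O2, C6-O2 and C5-O4, in `C[O:2][C:6]1(C)O[O:4][C:5]1(C)C>>C[O:2][C:5](C)(C)[C:6]1(C)O[O:4]1`. The class of this step gathers steps that start from one molecule, drawn from two public data sets and recomputed alike, in each of which, as here, two carbon-oxygen bonds form and two carbon-oxygen bonds break. The sorting looks at the changing bonds and at which of them share an atom, at nothing beyond in the molecule; the members hold up to 9 non-hydrogen atoms.

Reactant: a dioxetane, a four-membered ring made of C5, C6, O4 and another oxygen that carries no label, with the two ring oxygens bonded to each other. C5 and C6 are the neighbouring ring carbons. C6 carries a methyl group and a methoxy group, and its ring oxygen is the unlabelled one. O2 is the methoxy oxygen, bonded to C6 on one side and to its own methyl carbon on the other. C5 carries two methyl groups, and its ring oxygen is O4. Neither ring carbon has a hydrogen on it, and the molecule has no formal charges.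

At one carbon-oxygen pair, C6-O2 breaks and C5-O2 forms. At the other, C5-O4 breaks and C6-O4 forms. At the saddle point, the reacting atoms C5, C6, O2 and O4 form a ring of four atoms. The product is a dioxirane, with a new three-membered ring of C6, O4 and the unlabelled oxygen. C6 now bears both ring oxygens, a methyl group and C5, which lies outside the ring and now bears the methoxy group and two methyl groups.

On geometries from B3LYP-D3(BJ)/def2-SVP throughout: electronic energies in the gas phase, with barriers from the minimum at the reactant end of the path. +2.6 kcal/mol: by so much this step's barrier moves from B3LYP-D3(BJ)/def2-SVP, 68.7 kcal/mol, to ωB97M-V/def2-TZVP, 71.3 kcal/mol. The class's own record, 127 steps computed alike: a median move of +3.4 kcal/mol, eight of ten from +0.9 kcal/mol to +5.3 kcal/mol: this step lies inside that span. For a next step computed alike expect the barrier at ωB97M-V/def2-TZVP within 2.5 kcal/mol of its barrier at B3LYP-D3(BJ)/def2-SVP plus the class's median: it held in eight of ten or more of these steps. Taken as it is, this step's barrier at B3LYP-D3(BJ)/def2-SVP misses the one at ωB97M-V/def2-TZVP by 2.6 kcal/mol; with the median added it reads 72.1 kcal/mol and misses by 0.8 kcal/mol: within the allowance. This step is itself among the 127 steps counted.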